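`C[C@H:3]1[CH:8]=[CH:6][CH2:4][S@@:1](=O)[O:5]1`

Which bonds have to be made and broken here, among C3, C4, C6, C8, S1 and O5? Read them off the drawing: `C[C@H:3]1[CH:8]=[CH:6][CH2:4][S@@:1](=O)[O:5]1>>C/[CH:3]=[CH:8]/[CH:6]=[CH2:4].O=[S:1]=[O:5]`. As drawn, from left to right, this step is a retro-hetero-Diels-Alder loss of sulfur dioxide from a sultine to a diene. On the left you have one molecule, a ring of six atoms: S1, O5, C3, C8, C6 and C4, with a double bond between C6 and C8. What sits at the reacting atoms? C3 carries a methyl group and a hydrogen, C4 is a methylene, and S1 carries a further oxygen outside the ring. On the right you have two molecules: the open-chain diene, with the methyl group on C3, and sulfur dioxide, made of S1, O5 and that further oxygen. Which bonds are gone? C4-S1 breaks and C3-O5 breaks, and the ring opens. And what is new? C4-C6 rises to a double bond, C8-C3 rises to a double bond, O5-S1 rises to a double bond, and C6-C8 drops to a single bond. No pair of atoms that stood apart on the left is joined on the right. The energies are electronic, in the gas phase; one set of geometries, optimised at B3LYP-D3(BJ)/def2-SVP, serves both levels; each reaction energy is taken between the separate, relaxed molecules of the two sides. At B3LYP-D3(BJ)/def2-SVP this step's reaction energy is 14.5 kcal/mol; at B3LYP-D3(BJ)/def2-TZVP it is 4.0 kcal/mol; the shift is -10.5 kcal/mol. Among the 326 steps counted for this class, the shift has a median of -10.8 kcal/mol, eight of ten from -11.6 kcal/mol to -10.1 kcal/mol; among those counted, this step lies inside that span. As to a further step of the class, take 10.8 kcal/mol off the value at B3LYP-D3(BJ)/def2-SVP, and the result estimates that step's reaction energy at B3LYP-D3(BJ)/def2-TZVP, allowing 0.8 kcal/mol, as far as that span reaches from the median; such a margin covers the move from one level to the other and says nothing of the error left at the second. Worked on this step, 14.5 kcal/mol less 10.8 kcal/mol makes 3.7 kcal/mol; the calculation at B3LYP-D3(BJ)/def2-TZVP has 4.0 kcal/mol, a gap of 0.3 kcal/mol, inside the margin.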